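In the alkyne `[CH:4]#[C:6]C(C)(C)CC`, the terminal carbon C4 bears one hydrogen and the internal carbon C6 bears a quaternary carbon. That quaternary carbon holds two methyl groups and an ethyl group. The partner `C[S:7][OH:9]` brings S7 bonded to O9, and O9 bonded to H9. The second alkyne, `[CH:4]#[C:6]C(C)(C)c1c(F)c(F)c(F)c(F)c1F`, has a pentafluorophenyl group in the place of the ethyl group. The one change sits on the quaternary carbon next to C6, two bonds from that reacting atom.

The reaction as drawn is `CCC(C)(C)[C:6]#[CH:4].C[S:7][OH:9]>>CCC(C)(C)/[CH:6]=[CH:4]/[S@:7](C)=[O:9]`. In both members C4-S7 forms, C6-H9 forms and O9-H9 breaks.

What should the new group do to the barrier? The forecaster reasoned that H9 would leave O9 with proton-like character. It reasoned that partial negative charge would build on C6 and the carbon skeleton beside it. A pentafluorophenyl ring should stabilize that charge through the saturated carbon. Its polarizable surface might also add attractive contact in the transition state. The forecaster expected the pentafluorophenyl member to have the lower barrier. The forecaster argued that a saturated carbon would carry the effect over only in part.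

Barriers are counted from the separated molecules; unless something else is named they are given in electronic energy, in the gas phase, at ωB97M-V/def2-TZVP//B3LYP-D3(BJ)/def2-SVP. As to the ordering of the two members, the blind forecast that the pentafluorophenyl member would have the lower barrier holds: the barrier in electronic energy above the separated molecules at ωB97M-V/def2-TZVP//B3LYP-D3(BJ)/def2-SVP in the gas phase for the pentafluorophenyl member, 13.1 kcal/mol, is lower than that for the ethyl member, 15.3 kcal/mol. The blind forecast of 1.5 kcal/mol for the gap by which the pentafluorophenyl member would lie below the other, both barriers taken in electronic energy above the separated molecules at ωB97M-V/def2-TZVP//B3LYP-D3(BJ)/def2-SVP in the gas phase, came out 0.7 kcal/mol too small, which counts as a hit. In the calculation, the barrier in electronic energy above the separated molecules at ωB97M-V/def2-TZVP//B3LYP-D3(BJ)/def2-SVP in the gas phase of the pentafluorophenyl member lies 2.2 kcal/mol below that of the ethyl member.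

What do the two transition states look like? Charges are IAO charges and bond orders are Wiberg bond orders in the IAO basis, at B3LYP-D3(BJ)/def2-SVP. The quaternary carbon that holds the changed group stands on C6. The bonds to ask about are C6-H9 and O9-H9, which share H9. O9-H9 and C6-H9 are about equally far along at the transition state of the ethyl member, and at the transition state of the pentafluorophenyl member, O9-H9 and C6-H9 are about equally far along.

Where on the path does each saddle point lie? The transition state is central in both members.

And C4-S7, with the charges on the reacting atoms? The two members are about the same in the mean share of their change in bond order that the three forming and breaking bonds have made, the charge on C6, the charge on C4, the charge on S7, the charge on O9, the charge on H9 and the synchronicity, all at the transition state.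

Where does the step end? The ethyl member comes to `CCC(C)(C)/C=C/[S@](C)=O` and the pentafluorophenyl member to `C[S@](=O)/C=C/C(C)(C)c1c(F)c(F)c(F)c(F)c1F`. The reaction energy in electronic energy between the separate, relaxed molecules of the two sides at ωB97M-V/def2-TZVP//B3LYP-D3(BJ)/def2-SVP in the gas phase for the ethyl member, -30.8 kcal/mol, is higher than that for the pentafluorophenyl member, -32.2 kcal/mol.

How far does the effect hang on the level of theory? The barrier in electronic energy above the separated molecules at B3LYP-D3(BJ)/def2-SVP in the gas phase for the pentafluorophenyl member, 6.5 kcal/mol, is lower than that for the ethyl member, 9.2 kcal/mol.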